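`C[CH2:1][OH:7].C[C@H](c1ccncc1)[CH:4]=[O:5]>>C[CH:1]=[O:7].C[C@H](c1ccncc1)[CH2:4][OH:5]`

`C[CH2:1][OH:7].COC(=O)C[C@H](C)[CH:4]=[O:5]>>C[CH:1]=[O:7].COC(=O)C[C@H](C)[CH2:4][OH:5]`

One class holds both reactions shown: taken from left to right as drawn, either one is an uncatalysed transfer of two hydrogens from an alcohol to a carbonyl group.

The single change between the two structures is one substituent of the aldehyde: a 4-pyridyl ring in the 4-pyridyl member, a (methoxycarbonyl)methyl group in the (methoxycarbonyl)methyl member. The left-hand side of each reaction holds ethanol and that aldehyde, whose carbonyl group consists of C4 and O5. The right-hand side holds acetaldehyde and the primary alcohol that carries the same substituent. For both members, H1-C4 and H7-O5 are the new bonds of the right-hand side. H1-C1 and O7-H7 are gone from it. C1-O7 rises to a double bond, and C4-O5 drops to a single bond. On the left-hand side, the changed group stands on the carbon next to C4, which also bears a methyl group and one hydrogen. On the right-hand side, it stands on that same carbon, again next to C4, where C4 bears O5 and the former H1. The group therefore sits on no atom whose bonds change, and it belongs to neither ethanol nor acetaldehyde, which hold C1 and O7. In the 4-pyridyl member, the ring carbon opposite the ring nitrogen is the atom bonded to this carbon. In the (methoxycarbonyl)methyl member, that atom is a methylene carbon carrying the methyl ester.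

Two reaction energies within 1.0 kcal/mol of each other are too close to call; otherwise the more negative one is named as the lower; for both members the reaction energy is taken between the separate, relaxed molecules of the two sides, right-hand side less left-hand side; neither kind of energy has structures of its own: structures and harmonic frequencies are those of B3LYP-D3(BJ)/def2-SVP; only the kind of energy changes; level and medium stay B3LYP-D3(BJ)/def2-SVP and the gas phase; in the free energies the temperature is 298.15 K and each molecule is an ideal gas at 1 atm.

The 4-pyridyl member has a reaction energy of -1.9 kcal/mol in electronic energy, the (methoxycarbonyl)methyl member one of -3.4 kcal/mol; the two differ by 1.5 kcal/mol, with the (methoxycarbonyl)methyl member the lower.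

Taken in free energy, the reaction energy is -1.5 kcal/mol in the 4-pyridyl member's case and -2.0 kcal/mol in the (methoxycarbonyl)methyl member's; neither is named as the lower, since 0.5 kcal/mol is too close to call.

The difference, the (methoxycarbonyl)methyl member's reaction energy less the 4-pyridyl member's, is what a formal exchange would cost or give: the (methoxycarbonyl)methyl member's reaction forwards together with the 4-pyridyl member's backwards.

Between electronic energy and free energy the shifts in reaction energy are +0.4 kcal/mol for the 4-pyridyl member, +1.4 kcal/mol for the (methoxycarbonyl)methyl member; the difference was -1.5 kcal/mol and becomes -0.5 kcal/mol: a change of 1.0 kcal/mol.

From 215 reactions of this class 242 pairs were formed and counted: by size, reaction energies shift by 0.9 kcal/mol in the median and differences change by 0.4 kcal/mol; eight in ten differences change by no more than 0.9 kcal/mol; a lower member can be named in electronic energy in 153 pairs: in free energy the same member is lower in 142, the other in none, and the call is too close in 11; that count includes this pair.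

For a pair of the class that was not counted, the difference in electronic energy serves as the estimate in free energy, to within 0.9 kcal/mol eight times out of ten; the ranking is kept in 142 of 153 ranked pairs; one reaction energy alone shifts by 0.9 kcal/mol in the median, at least double the 0.4 kcal/mol of a difference; the counts compare one setting with the other and give no verdict on the harmonic treatment.

The rule, applied to this pair, misses by 1.0 kcal/mol, outside the 0.9 kcal/mol allowed; and a ranking is possible in electronic energy (the (methoxycarbonyl)methyl member lower) but not in free energy.

How often such an estimate holds was counted on some computed cases of the class; for further cases it may hold less often.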